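Read as drawn, an amino group sits on one end of a cumulated carbon chain, and an aminomethyl group sits on the carbon of a plain imine: `N=[C:6]=[CH:1][NH2:4].[H]/[N:5]=[CH:3]/CN>>[H]/N=[C:6](\[CH:1]=[N:4]\[H])[CH:3](CN)[NH2:5]`. The steps classed with this one are steps that start from two molecules, taken from a public data set and computed anew; they share one pattern of bonds with it: a carbon-carbon bond forms, a hydrogen-nitrogen bond forms, a hydrogen-nitrogen bond breaks, a carbon-nitrogen single bond becomes a double bond, a carbon-carbon double bond becomes a single bond and a carbon-nitrogen double bond becomes a single bond. Of a structure only the changing bonds, and which of them have an atom in common, decide on membership; 10 non-hydrogen atoms is the largest member's size. In one molecule, C6 stands between two double bonds, one to a terminal nitrogen that bears a hydrogen and one to C1, and it carries no hydrogen. C1 bears one hydrogen and the amino nitrogen N4, and one of the two hydrogens on N4 is H4. In the other molecule, C3 bears one hydrogen and the aminomethyl group and is double-bonded to N5, which bears one hydrogen. The new bond C6-C3 joins the two molecules, and H4 passes from N4 to N5: N4-H4 breaks and N5-H4 forms. At the saddle point the reacting atoms form a ring of six atoms: C1, C6, C3, N5, H4 and N4. C1-C6 drops to a single bond, C1-N4 rises to a double bond and C3-N5 drops to a single bond. The product is an open chain with imine groups on the neighbouring carbons C6 and C1, and C3 now bears an amino group built on N5, along with its hydrogen, its aminomethyl group and C6. Geometries from B3LYP-D3(BJ)/def2-SVP; on them electronic energies in the gas phase, barriers from the separated molecules. This step's barrier reads 11.8 kcal/mol at B3LYP-D3(BJ)/def2-SVP and 22.5 kcal/mol at ωB97M-V/def2-TZVP, a move by +10.7 kcal/mol. In its class, 34 steps computed alike, the same change comes to +8.2 kcal/mol in the median and to between +6.6 kcal/mol and +9.2 kcal/mol in eight of ten: this step lies over the upper end of that span. What carries over to a next step computed alike is the barrier at B3LYP-D3(BJ)/def2-SVP plus the class's median, with an allowance of 1.6 kcal/mol, as an estimate of the barrier at ωB97M-V/def2-TZVP: the sum lay that near in eight of ten or more of the steps counted. If nothing is added, this step's barrier at B3LYP-D3(BJ)/def2-SVP is 10.7 kcal/mol off the one at ωB97M-V/def2-TZVP; with the median added the sum reads 20.0 kcal/mol and misses by 2.5 kcal/mol: outside the allowance. The 34 steps counted include this step.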